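Start with the bonds in `c1ccc([C:3]2=[CH:7][CH:4]=[CH:8][C@H:2]2[SiH3:5])nc1>>c1ccc([C@@:3]2([SiH3:5])[CH:2]=[CH:8][CH:4]=[CH:7]2)nc1`: Si5-C3 forms and Si5-C2 breaks. That makes one bond made and one bond broken, and both belong to the same atom, Si5, the silicon of the silyl group. Nothing joins or leaves the molecule, so reactant and product are isomers.

On the left, C2 is the saturated carbon of a five-membered ring. It carries the silyl group and one hydrogen, and its ring neighbours are C3 and C8. C3 carries the pyridine ring, attached through the carbon next to the pyridine nitrogen. C7, C4 and C8 carry one hydrogen each. C3-C7 and C4-C8 are the two double bonds as drawn on the left, and C7-C4 is the single bond between them.

The silyl group has to travel one ring position, from C2 to its neighbour C3. Once silicon is bonded to C3, that carbon has four single-bond partners: silicon, the pyridine ring, C2 and C7. It has no room for a double bond, so C3-C7 drops to a single bond. C2 has lost silicon and has a bond to spare, so C2-C8 rises to a double bond. C8 can carry only one double bond, so C4-C8 drops to a single bond. C4 and C7 are each left one bond short, so C7-C4 rises to a double bond.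

The five-membered ring survives with two double bonds, and the hydrogen on C2 stays on C2. For a synthetic chemist, the practical feature of the product is that silicon and the pyridine ring now share one carbon, C3. How hard is that walk of the silyl group?

No structure was relaxed in a solvent: each number there rests on single points at the gas-phase geometries and is set against the gas phase; energies are electronic, at B3LYP-D3(BJ)/def2-SVP, the barrier counted from the minimum at the reactant end of the path; 0.5 kcal/mol or less counts as about the same. For the walk from C2 to C3, the calculation finds a barrier of 17.0 kcal/mol in the gas phase. The conductor-like model leaves the barrier unchanged to the tenth of a kcal/mol in acetonitrile and leaves it unchanged to the tenth of a kcal/mol in toluene: both count as about the same as in the gas phase. SMD raises the barrier by 0.1 kcal/mol in acetonitrile and raises it by 0.2 kcal/mol in toluene: both count as about the same as in the gas phase. Which of the two continuum models is used, the conductor-like one or SMD, moves the barrier by no more than 0.5 kcal/mol for either solvent. By charge is meant the IAO charge. The labelled atoms are the silicon Si5 and the ring carbons C2, C3, C4, C7 and C8, and at them Si5-C3 forms, Si5-C2 breaks, C2-C8 rises to a double bond, C7-C4 rises to a double bond, C3-C7 drops to a single bond and C4-C8 drops to a single bond. Signs aside, the labelled atoms bear about as much charge at the transition state as at the reactant end of the path. Of every 100 steps computed alike whose labelled atoms bear about as much charge, signs aside, at the transition state, acetonitrile in the conductor-like model lowers the barrier in 51, leaves it about the same in 33 and raises it in 16: this step is one of the 33 with about the same barrier; in SMD acetonitrile leaves this step's barrier about the same.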